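`CC[C:3]#[N+:7][O-:8].C[C:1]#[C:2]Br>>CC[c:3]1[n:7][o:8][c:2](Br)[c:1]1C`

`Clc1cccc([C:3]#[N+:7][O-:8])c1.C[C:1]#[C:2]Br>>C[c:1]1[c:3](-c2cccc(Cl)c2)[n:7][o:8][c:2]1Br`

The pair shown is made of two reactions of a single class: each time, from left to right as drawn, a 1,3-dipolar cycloaddition of a nitrile oxide to an alkyne.

Both the ethyl member and the 3-chlorophenyl member start from the same alkyne, with a methyl group on C1 and a bromine on C2, and both bring the same three-atom unit, C3, N7 and O8, on the other molecule. On the left-hand side of each reaction stand two separate molecules: that alkyne and a nitrile oxide, with C3 triple-bonded to N7, a formal plus charge on N7 and a formal minus charge on O8. On the right-hand side stands one molecule, a five-membered ring whose atoms run C1, C2, O8, N7, C3 and back to C1, with the formal charges gone. Two bonds form, C3-C1 and O8-C2. The triple bonds C1-C2 and C3-N7 are gone, and each of those atom pairs stays joined by a ring bond. The one change between the members is the group on C3: an ethyl group in the ethyl member, a 3-chlorophenyl group in the 3-chlorophenyl member. On both sides that group sits directly on C3, an atom whose bonds change. The chlorine sits further off, at the meta position of the phenyl ring.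

Two reaction energies within 1.0 kcal/mol of each other are too close to call; otherwise the more negative one is named as the lower; right-hand side less left-hand side, taken between the separate, relaxed molecules of the two sides: that is either member's reaction energy; the level B3LYP-D3(BJ)/def2-SVP and the gas phase are common to the four reaction energies; the same structures, optimised at B3LYP-D3(BJ)/def2-SVP, are used for both kinds of energy, and the harmonic frequencies come from that level; free energy is meant at 298.15 K, with each molecule as an ideal gas at 1 atm; where two molecules become one, the free motion of two is traded for vibration in one, and the entropy so lost puts the reaction energy in free energy above the electronic one.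

The ethyl member has a reaction energy of -81.5 kcal/mol in electronic energy, the 3-chlorophenyl member one of -80.7 kcal/mol; with a difference of 0.8 kcal/mol no lower member is named.

In free energy the ethyl member shows a reaction energy of -64.7 kcal/mol, the 3-chlorophenyl member one of -63.2 kcal/mol: the ethyl member is lower in reaction energy by 1.5 kcal/mol.

On paper, the 3-chlorophenyl member's reaction forwards and the ethyl member's backwards add up to an exchange, whose energy is the 3-chlorophenyl member's reaction energy less the ethyl member's.

On going from electronic energy to free energy the reaction energy of the ethyl member shifts by +16.8 kcal/mol, the one of the 3-chlorophenyl member by +17.5 kcal/mol; the difference between the two changes by 0.7 kcal/mol, from +0.8 kcal/mol to +1.5 kcal/mol.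

The count for this class covers 245 pairs built from 172 reactions: one reaction energy shifts by 17.8 kcal/mol and a pair's difference by 0.7 kcal/mol (median sizes); in eight pairs out of ten the difference changes by 1.3 kcal/mol at most; ranking is possible in electronic energy for 156 pairs: in free energy the ranking comes out the same in 143, opposite in none, too close to call in 13; this pair was itself counted for the class.

If a further pair from the class is to be judged, estimate the difference in free energy by the one in electronic energy; eight times out of ten the two lie within 1.3 kcal/mol; the lower member stays the lower in 143 of 156 pairs that can be ranked; for a single reaction energy the median shift is 17.8 kcal/mol: at least twice a difference's 0.7 kcal/mol; the counts compare one setting with the other and give no verdict on the harmonic treatment.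

Carried over unchanged, this pair's difference would be off by 0.7 kcal/mol, within the 1.3 kcal/mol allowed; and a ranking is possible in free energy (the ethyl member lower) but not in electronic energy.

How often such an estimate holds was counted on some computed cases of the class; for further cases it may hold less often.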